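What has to happen to the hydrogen on boron in `C[BH-:9](C)/[O+:4]=[CH:2]/Cc1ccccc1F>>C[B:9](C)[O:4][CH2:2]Cc1ccccc1F`, and how does the barrier of this step stand among steps of its kind?

The bond to be made is H9-C2 and the bond to be broken is B9-H9, and both concern the same hydrogen, H9. The step drawn here, read from left to right, is a hydride shift from boron to carbon in the Lewis adduct of a borane and a carbonyl compound.

Take the left-hand structure slowly. The boron, B9, carries four substituents: two methyl groups, the hydrogen H9 and the oxygen O4. The formal negative charge is drawn on B9. O4 has two partners, B9 on one side and, through a double bond, the carbon C2, and it bears the formal positive charge. The two formal charges cancel, and the adduct as a whole is neutral.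

C2 is the carbon of an aldehyde: it carries a hydrogen of its own, the double bond to O4 and a methylene group. That methylene group joins C2 to a benzene ring, and the ring has a fluorine on the carbon next to the one bearing the methylene group, the ortho position. The ring, the fluorine and the two methyl groups on B9 take part in none of the bonds that change.

B9 and C2 are both attached to O4, and they are not bonded to each other. H9 passes between these two atoms, which have O4 as their common neighbour. In the same step C2-O4 drops to a single bond. The link between B9 and O4 is drawn as a single bond on both sides of the arrow.

The product, `C[B:9](C)[O:4][CH2:2]Cc1ccccc1F`, carries no formal charges. New in it is the former H9 on C2, which now bears two hydrogens, the methylene group and O4; B9 now bears three substituents, its two methyl groups and O4.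

On geometries from B3LYP-D3(BJ)/def2-SVP throughout: electronic energies in the gas phase, with barriers from the reactant at its lowest located minimum. Between M06-2X/def2-TZVP and ωB97M-V/def2-TZVP this step's barrier moves by -0.3 kcal/mol: from 10.0 kcal/mol to 9.7 kcal/mol. Among the 151 steps of its class computed alike the median move is 0.0 kcal/mol; between -0.3 kcal/mol and +0.3 kcal/mol lie eight of ten: this step lies at the lower edge of that span. A small median move, 0.0 kcal/mol: what counts on a next step of this class computed alike is the allowance, 0.3 kcal/mol around the barrier at M06-2X/def2-TZVP with the median added: it held in eight of ten or more of these steps. For this step too the sum came within the allowance: 10.0 kcal/mol, 0.3 kcal/mol from its barrier at ωB97M-V/def2-TZVP; with nothing added the two barriers lie 0.3 kcal/mol apart; this step is itself among the 151 steps counted.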